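In `CN(C)[C:4](=O)[O:8]/[CH:5]=[CH:1]\[CH:3]=[N:9]\C>>CN(C)[C:4](=O)[N:9](C)/[CH:3]=[CH:1]\[CH:5]=[O:8]` a dimethylcarbamoyl group sits on O8 and a methyl group on N9, and these two heteroatoms stand at the ends of a chain of three carbons, C5, C1 and C3.

The step drawn here, read from left to right, is a 1,5-shift of an acyl group from oxygen to nitrogen.

What is each molecule? The left side, `C/[N:9]=[CH:3]/[CH:1]=[CH:5]\[O:8][C:4](=O)N(C)C`, is a carbamate whose oxygen O8 is singly bonded to a vinylic carbon, C5, and its chain ends in an imine, with N9 doubly bonded to C3. The right side, `CN(C)[C:4](=O)[N:9](C)/[CH:3]=[CH:1]\[CH:5]=[O:8]`, is a urea: C4 stands between two nitrogens, N9 and the dimethylamino nitrogen, and its chain ends in an aldehyde, with O8 doubly bonded to C5. Each side is one neutral molecule with no formal charges.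

Which bonds are new on the right, and which are gone? N9-C4 forms and O8-C4 breaks. Along the chain, N9-C3 drops to a single bond, C3-C1 rises to a double bond, C1-C5 drops to a single bond, and C5-O8 rises to a double bond.

How do the two ends of the chain stand as drawn? On the left, O8 and C3 are drawn cis across C1-C5. On the right, N9 and C5 are drawn cis across C3-C1.

Each reaction energy is the difference between the reactant and the product, each at its lowest located minimum: what the product side has, less what the reactant side has; geometries, harmonic frequencies and energies are all computed at B3LYP-D3(BJ)/def2-SVP in the gas phase; in this class one molecule becomes another; each species counts as an ideal gas at 1 atm, 298.15 K. In electronic energy the reaction energy is -3.9 kcal/mol, in free energy -1.9 kcal/mol: this step's correction comes to +2.0 kcal/mol. The number of molecules stays the same, so translation and nearly all rotation carry over: the entropy term alone comes to +1.7 kcal/mol; zero-point energy and thermal enthalpy make up the other +0.3 kcal/mol of the correction. Class aside, over 14,077 computed steps in which one molecule becomes another, none larger than 26 non-hydrogen atoms, the correction has a median of 0.0 kcal/mol, and four in five lie between -1.7 kcal/mol and +2.8 kcal/mol; so a step of no known class is estimated by its electronic reaction energy unchanged, with 2.8 kcal/mol as the margin. +1.4 kcal/mol is the median correction of 156 counted steps of this one class; four in five of them lie from +0.5 kcal/mol to +2.4 kcal/mol; this step lies inside that range. To estimate the reaction energy in free energy of a further step of this class, add 1.4 kcal/mol to its electronic reaction energy and allow 1.0 kcal/mol, that range's farthest reach from its median; what the margin covers is the correction's spread, not the error of a reaction energy. On this step the coarser rule adds nothing: -3.9 kcal/mol against -1.9 kcal/mol computed, 2.0 kcal/mol apart, inside the coarser rule's margin of 2.8 kcal/mol. The class's rule yields -3.9 kcal/mol plus 1.4 kcal/mol, that is -2.5 kcal/mol, and leaves 0.6 kcal/mol to the computed -1.9 kcal/mol: inside the class's margin of 1.0 kcal/mol; the nearer estimate is the class's.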